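One bond to make and two to break: in `CC(C)(C(N)=O)[CH:8]([OH:4])[CH3:3]>>[H]/[O+:4]=[C-:8]/C(C)(C)C(N)=O.[CH4:3]`, C3-H8 forms while C8-H8 and C8-C3 break. Its class: steps of two public data sets, computed anew, in which bonds between the same elements form, break and change their order in the same pattern.

The reactant, `[CH3:3][CH:8]([OH:4])C(C)(C)C(N)=O`, is one molecule with two functional groups: a primary amide and a secondary alcohol. The amide carbon is joined to a quaternary carbon that carries two methyl groups, and that quaternary carbon is joined to C8. C8 is the alcohol carbon. It bears four things: the quaternary carbon, the hydroxyl group with O4, the hydrogen H8 and the methyl carbon C3. The amide nitrogen and the carbonyl oxygen carry no labels, and neither do the two methyl groups on the quaternary carbon. Their bonds stand outside the list of bonds that change.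

One molecule gives two in this step. H8 starts on C8 and ends on C3, and C3 departs with its three original hydrogens as methane, `C`. The other product, `[H]/[O+:4]=[C-:8]/C(C)(C)C(N)=O`, holds everything else of the reactant, and what is new in it sits at C8 and O4. C8-O4 rises to a double bond. C8 now bears a formal negative charge and has two neighbours, O4 and the quaternary carbon. O4 bears a formal positive charge and keeps its own hydrogen. At the saddle point, three of the four named atoms form a ring, and a bond that changes lies outside that ring.

On geometries from B3LYP-D3(BJ)/def2-SVP throughout: electronic energies in the gas phase, with barriers from the minimum at the reactant end of the path. From B3LYP/def2-SVP to B3LYP-D3(BJ)/def2-SVP this step's barrier goes from 85.5 kcal/mol to 85.7 kcal/mol: by +0.2 kcal/mol. Of its class 223 steps are computed alike: for them that move has a median of -0.3 kcal/mol, and eight of ten lie between -0.6 kcal/mol and +0.2 kcal/mol: this step lies at the upper edge of that span. The class's median move, -0.3 kcal/mol, is small: what counts on a next step of this class computed alike is the allowance: the barrier at B3LYP/def2-SVP with the median added came within 0.5 kcal/mol of the barrier at B3LYP-D3(BJ)/def2-SVP in eight of ten or more of these steps. For this step the sum is 85.2 kcal/mol and the barrier at B3LYP-D3(BJ)/def2-SVP 85.7 kcal/mol: 0.5 kcal/mol apart, within the allowance; taken as it is, the barrier at B3LYP/def2-SVP misses that at B3LYP-D3(BJ)/def2-SVP by 0.2 kcal/mol; this step is one of the 223 steps counted.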